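`CCC[C:5]([C:7](C)=[O:9])=[C:1](C)[CH3:8]`

Reacting atoms as drawn: C1 carries two methyl groups, one of them the carbon C8, plus a double bond to C5. C5 carries a propyl chain and the acetyl carbon C7, and C7 bears a methyl group and the carbonyl oxygen O9. H8 is one of the three hydrogens on C8. The step as drawn: `CCC[C:5]([C:7](C)=[O:9])=[C:1](C)[CH3:8]>>CCC/[C:5](=[C:7](\C)[OH:9])[C:1](C)=[CH2:8]`. The step drawn here, read from left to right, is a [1,5] sigmatropic shift of hydrogen from a methyl group, cis to the carbonyl group, to the oxygen of an enone or enal, giving a dienol.

The reactant is an uncharged open-chain enone with four carbon substituents around its C1-C5 double bond, the acetyl group being one of them. The atoms involved form the chain C8, C1, C5, C7, O9, and C8 and O9 are its two ends. H8 changes partner between those ends: H8-C8 breaks and H8-O9 forms. Along the chain, C8-C1 rises to a double bond, C1-C5 drops to a single bond, C5-C7 rises to a double bond, and C7-O9 drops to a single bond. New in the dienol product are a hydroxyl group on C7 and a methylene end at C8, which now bears two hydrogens.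

The class here is one where one molecule passes through the saddle point; the barriers stand above the reactant at its lowest located minimum, and B3LYP-D3(BJ)/def2-SVP supplied energies, geometries and harmonic frequencies, for an ideal gas at 298.15 K and 1 atm. The Gibbs free energy of activation is the electronic barrier plus the changes in zero-point energy and thermal enthalpy, plus the entropy term, which is minus the temperature times the change in entropy. -1.9 kcal/mol: that is the correction of this step, whose barrier is 26.8 kcal/mol in electronic energy and 24.9 kcal/mol in free energy. In the 225 steps counted for this class the median correction is -1.6 kcal/mol, four in five from -2.0 kcal/mol to -1.2 kcal/mol; this step's correction lies inside that range. Take 1.6 kcal/mol off a further step's electronic barrier to estimate its barrier in free energy; of the class's counted steps at least four in five lay within the margin, 0.4 kcal/mol. The rule's answer for this step is 25.2 kcal/mol, the calculated barrier 24.9 kcal/mol; they part by 0.3 kcal/mol: inside the margin.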